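Start with what is drawn. One partner, `CC[C:7]#[N+:9][N-:4]C`, has an ethyl group on C7 and a methyl group on N4, with N9 between those two ends. The other partner, `C/[CH:3]=[CH:1]\C=O`, is an alkene with a methyl group on C3 and a formyl group on C1. So each molecule offers two ends, and each end of one can meet either end of the other.

One pairing is the formyl-bearing carbon at carbon path, `CC[C:7]#[N+:9][N-:4]C.C/[CH:3]=[CH:1]\C=O>>CC[C:7]1=[N:9][N:4](C)[C@H:3](C)[C@@H:1]1C=O`: C7-C1 forms and N4-C3 forms. The other pairing is the formyl-bearing carbon at nitrogen path, `CC[C:7]#[N+:9][N-:4]C.C/[CH:3]=[CH:1]\C=O>>CC[C:7]1=[N:9][N:4](C)[C@@H:1](C=O)[C@H:3]1C`: C7-C3 forms and N4-C1 forms. Both products hold a five-membered ring of C7, N9, N4 and the two alkene carbons, and in both C1-C3 drops to a single bond and C7-N9 drops to a double bond. The formyl group ends up on the ring carbon bonded to C7 in one product and on the ring carbon bonded to N4 in the other.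

From these structures the forecaster reasoned that electron flow from the nitrogen partner into the alkene would set the direction. It thought that C7 would lead, and that it would bond to C3, the alkene carbon remote from the formyl group. It argued that C1 should then close onto N4. The forecaster judged that the rival pairing would be a poorer orbital match at both ends. The forecaster expected that the formyl-bearing carbon at nitrogen path would have the lower barrier, and that the gap would be small.

Unless something else is named, an energy here is an electronic energy at ωB97M-V/def2-TZVP on geometries from B3LYP-D3(BJ)/def2-SVP in the gas phase and a barrier is counted from the separated molecules. Now the barriers. The blind forecast that the formyl-bearing carbon at nitrogen path would have the lower barrier does not hold: the barrier in electronic energy above the separated molecules at ωB97M-V/def2-TZVP//B3LYP-D3(BJ)/def2-SVP in the gas phase on the formyl-bearing carbon at nitrogen path, 1.1 kcal/mol, is higher than that on the formyl-bearing carbon at carbon path, -1.1 kcal/mol. The gap between the two comes next. The blind forecast of 2.5 kcal/mol for the gap by which the formyl-bearing carbon at nitrogen path would lie below the other, both barriers taken in electronic energy above the separated molecules at ωB97M-V/def2-TZVP//B3LYP-D3(BJ)/def2-SVP in the gas phase, came out 4.7 kcal/mol too large.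

In the calculation, the formyl-bearing carbon at carbon path is favoured over the formyl-bearing carbon at nitrogen path, of the paths computed, and the barrier in electronic energy above the separated molecules at ωB97M-V/def2-TZVP//B3LYP-D3(BJ)/def2-SVP in the gas phase of the formyl-bearing carbon at carbon path lies 2.2 kcal/mol below that of the formyl-bearing carbon at nitrogen path. A second pair of barriers stands beside these: the barrier in electronic energy above the separated molecules at B3LYP-D3(BJ)/def2-SVP in the gas phase on the formyl-bearing carbon at nitrogen path, -2.3 kcal/mol, is higher than that on the formyl-bearing carbon at carbon path, -3.9 kcal/mol. For the whole step, the reaction energy in electronic energy between the separate, relaxed molecules of the two sides at ωB97M-V/def2-TZVP//B3LYP-D3(BJ)/def2-SVP in the gas phase on the formyl-bearing carbon at nitrogen path, -68.8 kcal/mol, and that on the formyl-bearing carbon at carbon path, -69.7 kcal/mol, are about the same.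

Now the transition states themselves. In each path the reacting atoms form a ring of five atoms, and the formyl group is s-trans. By bond order is meant the Wiberg bond order in the IAO basis, by charge the IAO charge, at B3LYP-D3(BJ)/def2-SVP. The transition state is early in both paths. The optimised structures have C7-C1 at 2.39 Å and N4-C3 at 2.30 Å at the transition state of the formyl-bearing carbon at carbon path, and C7-C3 at 2.26 Å and N4-C1 at 2.53 Å at the transition state of the formyl-bearing carbon at nitrogen path.

Now the charges on the atoms that make the new bonds, starting with N4. The charge on N4 at the transition state of the formyl-bearing carbon at carbon path, -0.23 e, is more negative than that at the transition state of the formyl-bearing carbon at nitrogen path, -0.19 e. The alkene carbons carry C1 with a charge of -0.23 e at the transition state of the formyl-bearing carbon at carbon path and C3 with a charge of -0.07 e. In the rival path the same two carbons carry C1 with a charge of -0.21 e at the transition state of the formyl-bearing carbon at nitrogen path and C3 with a charge of -0.10 e. That leaves C7, the atom that bears the ethyl group. The charge on C7 at the transition state of the formyl-bearing carbon at carbon path, 0.07 e, is more positive than that at the transition state of the formyl-bearing carbon at nitrogen path, 0.03 e.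

Does the charge on C7 at the transition state go along with the barrier in this pair?

In this pair the lower barrier in electronic energy above the separated molecules at ωB97M-V/def2-TZVP//B3LYP-D3(BJ)/def2-SVP in the gas phase goes with the more positive charge on C7 at the transition state.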